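`C[C:3]([CH:8]=[CH2:1])=[CH2:2].O=C(C(F)(F)F)[CH:6]=[CH2:4]`

For the bonds to be made, C1-C6 and C2-C4, read the drawing: `C[C:3]([CH:8]=[CH2:1])=[CH2:2].O=C(C(F)(F)F)[CH:6]=[CH2:4]>>C[C:3]1=[CH:8][CH2:1][C@@H:6](C(=O)C(F)(F)F)[CH2:4][CH2:2]1`. As drawn, from left to right, this step is a Diels-Alder reaction. The diene `[CH2:1]=[CH:8][C:3](=[CH2:2])C` has its two double bonds at C1-C8 and C3-C2, joined through the single bond C8-C3, with a methyl group on C3; C1 and C2 are its methylene ends. The dienophile `[CH2:4]=[CH:6]C(=O)C(F)(F)F` has one double bond, C6-C4. C6 bears a trifluoroacetyl group, a carbonyl carbon that holds a trifluoromethyl group, and C4 is a methylene end. C1 bonds to C6 and C2 bonds to C4. No bond breaks outright: C1-C8, C3-C2 and C6-C4 each drop to a single bond, and C8-C3 rises to a double bond. New in the product is a six-membered carbon ring with one double bond, which has the methyl-bearing C3 at one end and C8, with its one hydrogen, at the other. C6 is now a stereocentre that holds the trifluoroacetyl group. At the saddle point the reacting atoms form a ring of six atoms, with the exo shape, and the carbonyl group on C6 is s-cis. Measured from the separated molecules, the two barriers share one level, B3LYP-D3(BJ)/def2-SVP, which also gave geometries and harmonic frequencies; each gas counts as ideal, 1 atm, 298.15 K; in this class two molecules meet at the saddle point. Zero-point energy, thermal enthalpy and entropy all change on the way up; the first two changes, and minus the temperature times the third, make the electronic barrier a free energy of activation. In electronic energy the barrier is 6.5 kcal/mol, in free energy 19.9 kcal/mol: this step's correction comes to +13.4 kcal/mol. The entropy term alone comes to +12.5 kcal/mol: at the saddle point two molecules move as one unit, and free motion has turned into vibration. Four in five of 3,917 counted steps of the class show a correction from +14.2 kcal/mol to +15.8 kcal/mol, median +15.0 kcal/mol; this step's correction lies under that range. A margin of 0.8 kcal/mol around the electronic barrier plus 15.0 kcal/mol took in at least four in five of these steps: keep it for a further step. This step's own sum, 21.5 kcal/mol, misses the computed 19.9 kcal/mol by 1.6 kcal/mol: outside the margin. B3LYP-D3(BJ)/def2-SVP puts this step's electronic barrier too low: on the same geometries ωB97M-V/def2-TZVP gives 14.2 kcal/mol.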